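Student: When these two molecules close up to the isoxazole, what happens at the reacting atoms, and how high is the climb?

Tutor: Start with what is drawn. Partner A is `CC(=O)[C:5]#[N+:9][O-:3]`, which bears O3, C5 and N9, and partner B is `C[C:2]#[C:7]COC`, which bears C2 and C7. In partner A the three atoms C5, N9 and O3 stand in a row, with a formal positive charge on N9 and a formal negative charge on O3, and C5 carries an acetyl group. In partner B the triple bond C7-C2 is substituted at both ends. C7 bears a methoxymethyl group and C2 bears a methyl group. The product is a ring of five atoms, and two new bonds are needed to make it: C5-C7 forms and O3-C2 forms.

What would one say from the structures alone? The forecaster reasoned that the acetyl group pulls electron density away from C5, and that this should make C5 the electrophilic end of partner A. It thought the two substituents on the triple bond were weak donors, so that the main orbital contact should run from C7 to C5. The forecaster judged the oxygen end to be slow to take up bonding, so it expected C5-C7 to be the closer and further developed contact. For the barrier, the forecaster weighed the acetyl group's help against the double substitution of the triple bond, which it expected to add to the cost.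

Now the saddle point itself, where the reacting atoms form a ring of five. The optimised structure has 2.28 Å for C5-C7 and 2.47 Å for O3-C2 at the transition state. On the carbon-carbon distance, the forecast of 2.20 Å for C5-C7 came out 0.08 Å too short, which counts as a hit. The forecast of 2.45 Å for O3-C2 came out 0.02 Å too short, which counts as a hit.

How far has each bond come? A word on terms: by bond order is meant the Wiberg bond order in the IAO basis, by charge the IAO charge, at B3LYP-D3(BJ)/def2-SVP. Here the bond order of O3-C2 at the transition state, 0.15, is smaller than that of C5-C7, 0.24. Followed from reactant to product, along the path O3-C2 lags behind C5-C7, and the path has a single stage. As to the ranking of the two contacts, the blind forecast that C5-C7 would be further along than O3-C2 at the transition state has the numbers leaning in its favour: they put C5-C7 ahead, though not by enough on every measure for a firm call.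

Which partner gives electrons? In the calculation partner B has given up 0.06 e of charge at the transition state, and the gap from the HOMO of partner A to the LUMO of partner B at B3LYP-D3(BJ)/def2-SVP, 8.5 eV, is larger than the gap from the HOMO of partner B to the LUMO of partner A at B3LYP-D3(BJ)/def2-SVP, 4.7 eV.

Only now the energy, and the convention comes with it: unless something else is named, an energy here is a free energy (harmonic, 1 M) at ωB97M-V/def2-TZVP on geometries from B3LYP-D3(BJ)/def2-SVP in the gas phase, and a barrier is counted from the complex of the two partners. The climb comes out as a barrier of 19.3 kcal/mol in free energy (harmonic, 1 M) above the complex of the two partners at ωB97M-V/def2-TZVP//B3LYP-D3(BJ)/def2-SVP in the gas phase. Set against that number, the blind forecast of 23.0 kcal/mol for the barrier in free energy (harmonic, 1 M) above the complex of the two partners at ωB97M-V/def2-TZVP//B3LYP-D3(BJ)/def2-SVP in the gas phase came out 3.7 kcal/mol too high. The step ends with a reaction energy of -76.0 kcal/mol in free energy (harmonic, 1 M) between the minima at the two ends of the path at ωB97M-V/def2-TZVP//B3LYP-D3(BJ)/def2-SVP in the gas phase.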